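`C[N:3]=[N+:8]=[N-:5].c1coc([C:7]#[CH:9])n1>>C[n:3]1[n:8][n:5][c:7](-c2ncco2)[cH:9]1`

`C=C[N:3]=[N+:8]=[N-:5].c1coc([C:7]#[CH:9])n1>>C=C[n:3]1[n:8][n:5][c:7](-c2ncco2)[cH:9]1`

Taken from left to right as drawn, the one reaction is a 1,3-dipolar cycloaddition of an azide to an alkyne and so is the other.

Notes to self: the methyl member and the vinyl member share their alkyne, an oxazole ring carrying a carbon-carbon triple bond on the ring carbon between its oxygen and nitrogen. C7 is the alkyne carbon attached to that ring, and C9 is the terminal one with its hydrogen. The other molecule on the left-hand side is an azide, a chain N3, N8, N5, drawn with two double bonds, a formal plus on N8 and a formal minus on N5. The right-hand side is one molecule in each case: a triazole, a ring of five atoms running N3, N8, N5, C7, C9, with no formal charges. Two bonds are new on the right: N3-C9 forms and N5-C7 forms. No bond breaks as drawn. N3-N8, N8-N5 and C9-C7 stay as links between the same atoms, now as ring bonds, in place of the azide's double bonds and the alkyne's triple bond. The one changed group is the substituent on N3: methyl in the methyl member, vinyl in the vinyl member. It is attached to N3 on both sides, an atom whose bonds change: on the left at the end of the azide chain, on the right on the ring nitrogen between N8 and C9.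

Which member has the lower, that is the more negative, reaction energy is said only for differences above 1.0 kcal/mol; reactants and products keep the structures optimised at B3LYP-D3(BJ)/def2-SVP, at whichever level their energy is computed; neither the kind of energy nor the medium changes: each number is an electronic reaction energy in the gas phase; for both members the reaction energy is taken between the separate, relaxed molecules of the two sides, right-hand side less left-hand side.

For the reaction energy at B3LYP/def2-SVP the calculation returns -73.5 kcal/mol for the methyl member and -70.0 kcal/mol for the vinyl member: a difference of 3.5 kcal/mol, and the methyl member lies lower.

At B3LYP-D3(BJ)/def2-SVP, -78.3 kcal/mol is computed as the reaction energy of the methyl member, -74.9 kcal/mol as that of the vinyl member: the methyl member is lower in reaction energy by 3.4 kcal/mol.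

Run the vinyl member's reaction forwards and the methyl member's backwards, on paper: the energy of that exchange is the vinyl member's reaction energy less the methyl member's.

From B3LYP/def2-SVP to B3LYP-D3(BJ)/def2-SVP, -4.8 kcal/mol is the shift of the methyl member's reaction energy and -4.9 kcal/mol that of the vinyl member's; that takes the difference from +3.5 kcal/mol to +3.4 kcal/mol: a change of 0.1 kcal/mol.

For this class the count runs over 420 pairs, which draw on 327 reactions: 0.5 kcal/mol is the median size of a difference's change, 6.4 kcal/mol that of a reaction energy's shift; in eight pairs out of ten the change is 1.0 kcal/mol or less; for the 267 pairs that can be ranked at B3LYP/def2-SVP, the ranking at B3LYP-D3(BJ)/def2-SVP is the same in 229, reversed in 3 and too close to call in 35; that count includes this pair.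

In the case of one more pair from this class, carry the difference at B3LYP/def2-SVP over unchanged; eight times out of ten the difference at B3LYP-D3(BJ)/def2-SVP lies within 1.0 kcal/mol of that; the ranking is kept in 229 of 267 ranked pairs; the 0.5 kcal/mol of a difference compares with 6.4 kcal/mol for a reaction energy on its own: at least double; agreement between the two settings is counted; the accuracy of either level is a separate matter.

Held against that rule, this pair's difference changes by 0.1 kcal/mol, within the rule's 1.0 kcal/mol; at B3LYP/def2-SVP as at B3LYP-D3(BJ)/def2-SVP, the lower reaction energy belongs to the methyl member.

How often such an estimate holds was counted on some computed cases of the class; for further cases it may hold less often.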